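Student: How close can somebody come to this transition state with only the drawn structures to go on?

Tutor: Let us begin with what the forecaster had in hand: the structures, the list of bonds that change, the level of theory and the medium. It had none of the calculation's numbers. The reaction it looked at is `[H]/N=[CH:7]\[C:6](=O)O.[H]/[N:4]=[C:2](\C)N>>[H]/N=[CH:7]\[C@:2](C)(N)[NH:4][C:6](=O)O`. Here partner A is `[H]/N=[CH:7]\[C:6](=O)O`, which bears C6 and C7, and partner B is `[H]/[N:4]=[C:2](\C)N`, which bears C2 and N4.

Read the drawings with me. In partner A, C7 carries the imine and is joined to C6, the carboxyl carbon. In partner B, C2 carries a methyl group and an amino group and is double-bonded to N4. In the product, C7 sits on C2 and C6 sits on N4. So C6-C7 breaks, C2-C7 forms and N4-C6 forms, while C2-N4 drops to a single bond. The reacting atoms C2, N4, C6 and C7 make a ring of four atoms at the transition state.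

Now the forecaster's reasoning. The forecaster reasoned that cutting a carbon-carbon single bond inside such a four-atom ring would be a costly rearrangement. It reasoned that the substituents would help only a little. It expected a barrier in the range of forbidden-type rearrangements. At the transition state C6-C7 should be stretched well past its normal length and not yet severed, and C2-C7 should still be long. The forecaster concluded that breaking and making would be equally far along and that the transition state would be central.

Let us turn to the calculation and take the geometry to begin with. The optimised saddle point has a single imaginary frequency of 717i cm-1. For the bond that breaks, the path runs from a C6-C7 distance of 1.51 Å at the reactant end of the path to a C6-C7 distance of 2.06 Å at the transition state. The forecast of 1.95 Å for C6-C7 came out 0.11 Å too short, which counts as a hit.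

The new carbon-carbon bond comes next, and the path offers a C2-C7 distance of 1.54 Å at the product end of the path and a C2-C7 distance of 2.35 Å at the transition state. On this distance, the forecast of 2.15 Å for C2-C7 came out 0.20 Å too short. For the remaining new bond the structure shows an N4-C6 distance of 1.47 Å beside an N4-C6 distance of 1.36 Å at the product end of the path.

The imaginary mode tells us which atoms are moving at the top of the climb. C6-C7 makes up 69% of the stretching of the three forming and breaking bonds in the imaginary mode, and C2-C7 makes up 26% of the stretching of the three forming and breaking bonds in the imaginary mode. N4-C6 makes up 5% of the stretching of the three forming and breaking bonds in the imaginary mode.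

Lengths alone leave open how far each bond has come, so we need a measure for that, and a word on it is due: the charges are IAO charges and the bond orders are of Wiberg's kind, in the IAO basis, at B3LYP-D3(BJ)/def2-SVP. For the two new bonds, the bond order of C2-C7 at the transition state, 0.20, is smaller than that of N4-C6, 0.87. The other two bonds on the list show a bond order of 0.39 for C6-C7 at the transition state and a bond order of 1.11 for C2-N4. In terms of progress, C2-C7 has covered 21% of the way to its product bond order, while N4-C6 has covered 74% of the way to its product bond order. For the bond that breaks, C6-C7 has covered 59% of the way to its product bond order. Along the path the bonds change in one stage, and along the path C2-C7 lags behind N4-C6. The three forming and breaking bonds have made 51% of their change in bond order on average at the transition state, with a synchronicity of 0.71 at the transition state. The blind forecast that the transition state would be central holds: this is a central transition state.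

Charge moves as well, so look at the two partners as whole molecules: partner A has taken up 0.46 e of charge at the transition state, and partner B has given up 0.46 e of charge at the transition state. On single atoms, the path takes C7 from 0.01 e on C7 at the reactant end of the path to -0.20 e on C7 at the transition state. N4 goes from -0.54 e on N4 at the reactant end of the path to -0.39 e on N4 at the transition state.

That leaves the energy, and one convention covers what comes now: energies are given in electronic energy at M06-2X/def2-TZVP//B3LYP-D3(BJ)/def2-SVP in the gas phase, unless something else is named, and a barrier is counted from the complex of the two partners. Between the two ends of the path the calculation gives a reaction energy of -12.2 kcal/mol in electronic energy between the minima at the two ends of the path at M06-2X/def2-TZVP//B3LYP-D3(BJ)/def2-SVP in the gas phase.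

To see what the climb is made of, pull the partners apart at the saddle point. Reshaping them has a price: the electronic distortion energy of partner B at B3LYP-D3(BJ)/def2-SVP in the gas phase, 12.7 kcal/mol, is smaller than that of partner A, 75.6 kcal/mol. Once in those shapes, the two meet with an electronic interaction energy of -37.5 kcal/mol between the two distorted partners at the transition state at B3LYP-D3(BJ)/def2-SVP in the gas phase. The 75.6 kcal/mol of electronic energy to distort partner A, the 12.7 kcal/mol of electronic energy to distort partner B and the electronic interaction energy of -37.5 kcal/mol between them add up to the barrier of 50.8 kcal/mol in electronic energy above the separated molecules at B3LYP-D3(BJ)/def2-SVP in the gas phase.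

The figure for the step itself is a 64.7 kcal/mol barrier in electronic energy above the complex of the two partners at M06-2X/def2-TZVP//B3LYP-D3(BJ)/def2-SVP in the gas phase. The blind forecast of 46.0 kcal/mol for the barrier in electronic energy above the complex of the two partners at M06-2X/def2-TZVP//B3LYP-D3(BJ)/def2-SVP in the gas phase came out 18.7 kcal/mol too low.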